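`FC(C(F)(c1ccc([C@@]2(S(=O)(c3ccc(F)cc3)=O)[CH2:5][N:7]([CH2:6]C2)[C:3]([CH:2]2[CH2:1]CN(CC2)C(=O)C)=[O:4])cc1)C(F)(F)F)(F)F`
`C(/c1ccc(F)cn1)=C\[C@@H]1CC[C@@H:9](C)[N:14]([C:8]([c:13]2[c:11](-n3nccn3)ccc(c2)C)=[O:10])[CH2:12]1`

The bond that turns is the one from carbonyl carbon to ring nitrogen: C3-N7 in `FC(C(F)(c1ccc([C@@]2(S(=O)(c3ccc(F)cc3)=O)[CH2:5][N:7]([CH2:6]C2)[C:3]([CH:2]2[CH2:1]CN(CC2)C(=O)C)=[O:4])cc1)C(F)(F)F)(F)F`, compound P, and C8-N14 in `C(/c1ccc(F)cn1)=C\[C@@H]1CC[C@@H:9](C)[N:14]([C:8]([c:13]2[c:11](-n3nccn3)ccc(c2)C)=[O:10])[CH2:12]1`, compound Q. You asked what each turn costs, and the drawings begin the answer. Each shows a rotation around the bond from carbon to nitrogen of a tertiary amide. At the axis, each nitrogen sits in a saturated ring, flanked by ring carbons, and each carbonyl carbon holds a further carbon. The energies and geometries were obtained with a neural network potential, OrbMol v2. Now read the differences at the axis. In compound P the nitrogen closes a five-membered ring whose flanking carbons C5 and C6 are both methylene groups, and the ring neighbour of C5 holds an aryl group and a sulfonyl group. C3 is bonded to C2, a saturated carbon of a six-membered ring with an acetyl group on its nitrogen. In compound Q the nitrogen closes a six-membered ring, where C9 carries a methyl group and C12 is a methylene group. C8 is bonded to C13 of a benzene ring, and the adjacent carbon C11 bears a triazole ring.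

Follow compound P first, starting with the group that faces the oxygen. In the first minimum C6 of compound P stands on the side of O4, and in the second minimum C5 does. The torsion O4-C3-N7-C6 of compound P reads 58° at the saddle point, against about 0° in the first minimum and about 180° in the second minimum. The torsion angle O4-C3-N7-C5 of compound P reads -59° at the saddle, against about -170° in the first minimum and about -5° in the second minimum. At the transition state both groups on N7 of compound P lean toward O4, one on each face of the carbonyl plane. Now look at the axis itself and its nitrogen. C3-N7 of compound P reads 1.45 Å in the transition state, against 1.36 Å in the first minimum and 1.36 Å in the second minimum. The angle sum at N7 of compound P is 359° in the first minimum, about 330° at the saddle point and 360° in the second minimum. At the saddle point C3-O4 of compound P comes to 1.20 Å; it is 1.22 Å in the first minimum and 1.22 Å in the second minimum. In the first minimum C3-C2 of compound P is 1.52 Å, at the saddle point 1.51 Å, in the second minimum 1.54 Å. A turn about C2-C3 of compound P comes with the motion: the dihedral angle C1-C2-C3-O4 of compound P moves from about 15° through 2° at the saddle to about -25°. Next comes the energy. The zero is the first minimum, with gas-phase electronic energy. This turn costs a 15.0 kcal/mol barrier for compound P. One starting conformer of each molecule was followed. Counted from the start, the final form of compound P is 3.4 kcal/mol higher, which leaves a barrier of 11.6 kcal/mol for the way back of compound P. OrbMol v2 imitates ωB97M-V with def2-TZVPD.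

Compound Q takes the same walk through its own atoms. The side of O10 of compound Q is held by C9 in the first minimum and by C12 in the second minimum. In the first minimum the dihedral angle O10-C8-N14-C12 of compound Q is about -175°, at the saddle point 57°, in the second minimum about 0°. The torsion O10-C8-N14-C9 of compound Q is about 5° in the first minimum, -77° at the transition state and about 175° in the second minimum. At the transition state both groups on N14 of compound Q lean toward O10, one on each face of the carbonyl plane. C8-N14 of compound Q moves from 1.36 Å through 1.43 Å in the transition state to 1.36 Å. At the transition state the total of the bond angles around N14 of compound Q comes to about 345°; it is 360° in the first minimum and 360° in the second minimum. At the saddle point C8-O10 of compound Q comes to 1.20 Å; it is 1.22 Å in the first minimum and 1.22 Å in the second minimum. In the first minimum C8-C13 of compound Q is 1.51 Å, at the saddle point 1.50 Å, in the second minimum 1.51 Å. The twist about C13-C8 (zero when flat) of compound Q reads about 50° at the transition state, against about 70° in the first minimum and about 70° in the second minimum. This turn demands a climb of 22.3 kcal/mol to the saddle point for compound Q. The step of compound Q ends 4.0 kcal/mol above its start, leaving 18.3 kcal/mol for the reverse step of compound Q. Each molecule has one computed saddle point here, and more may exist. Now set the two climbs side by side. Compound P passes over a barrier 7.3 kcal/mol lower than that of compound Q. Keep both drawings in view as you read that gap. These molecules differ in more than the groups beside the axis.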